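Here is the step I am stuck on, `CCC(=O)[C:4]1=[C:5](Cl)[CH2:2][C:3](=[O:7])[CH2:1]1>>CCC(=O)[C:4]([C:5](Cl)=[CH2:2])=[CH2:1].[C-:3]#[O+:7]`: how high is its barrier, and what does the top of its path look like?

Let us take it slowly, and begin with a forecaster who tried this blind. It could see the structures, the bonds that change, the level, the medium and what was asked. It could see no number of the calculation. So let us read the drawing first, with the same limits.

The reactant is a five-membered ring. Going round it one meets C1, C3, C2, C5 and C4. C3 is the carbonyl carbon and carries O7. C1 and C2 are the methylene carbons on either side of C3. C4 and C5 share the ring double bond; C4 carries the propanoyl group and C5 carries the chlorine.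

As drawn, from left to right, this step is a cheletropic loss of carbon monoxide from a cyclic ketone to a diene.

In the drawing, C2-C3 and C1-C3 break, and C3 leaves with O7 as carbon monoxide. C2-C5 and C4-C1 rise to double bonds, C5-C4 drops to a single bond, and C3-O7 becomes the triple bond of carbon monoxide.

The forecaster reasoned that the cost of stretching two carbon-carbon single bonds before the new pi system formed would set the barrier. It reasoned that this ring should need a little less than the unsubstituted ring, since the diene would gain cross-conjugation with the ketone. The forecaster expected the two breaking bonds to differ in length. The propanoyl group on C4 was thought to stabilise whatever radical or allylic character would develop at C1, probably mistakenly, since it sits on the middle carbon of that allyl unit and is placed to stabilise such character at C2 instead. The chlorine on C5 was thought to do the same for C2 more weakly, probably also mistakenly, since it sits on the middle carbon of the allyl unit that starts at C2. The forecaster concluded that C1-C3 should be stretched further than C2-C3. The forecaster judged that the step should be only modestly uphill and that the pi bonds would be largely but not fully formed at those lengths. It concluded that the transition state would be central.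

Now let us turn to the calculation, one question at a time. The motion across the top of the path comes first. The calculation finds a single imaginary frequency of 481i cm-1, and along the path the bonds change in one stage.

Before any energy, we need one convention: unless something else is named, an energy here is an electronic energy at ωB97M-V/def2-TZVP on geometries from B3LYP-D3(BJ)/def2-SVP in the gas phase, and a barrier is counted from the reactant at its lowest located minimum. How high, then, is the climb? Keeping the structures of the saddle point and of the minima on both sides as B3LYP-D3(BJ)/def2-SVP gave them, the barrier in electronic energy above the reactant at its lowest located minimum in the gas phase is 56.6 kcal/mol at B3LYP-D3(BJ)/def2-SVP, 55.6 kcal/mol at M06-2X/6-311+G(d,p), 64.1 kcal/mol at PBE0-D3(BJ)/def2-SVP, 60.4 kcal/mol at PBE0-D3(BJ)/def2-TZVP and 57.9 kcal/mol at ωB97M-V/def2-TZVP. The blind forecast of 46.0 kcal/mol for the barrier in electronic energy above the reactant at its lowest located minimum at ωB97M-V/def2-TZVP//B3LYP-D3(BJ)/def2-SVP in the gas phase lies 11.9 kcal/mol under the calculated value.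

The two sides of the step also differ in energy, and the calculation arrives at a reaction energy in electronic energy between the separate, relaxed molecules of the two sides at ωB97M-V/def2-TZVP//B3LYP-D3(BJ)/def2-SVP in the gas phase that comes to 27.7 kcal/mol.

Now go to the geometry, one ring bond at a time. Look at the bond to the methylene carbon C2: the path shows C2-C3 measuring 1.54 Å at the reactant end of the path and then C2-C3 measuring 2.28 Å at the transition state. The forecast of 2.08 Å for C2-C3 is 0.20 Å shorter than the calculated value. Do the same for the bond to C1, where the path shows C1-C3 measuring 1.53 Å at the reactant end of the path and then C1-C3 measuring 2.04 Å at the transition state. The forecast of 2.28 Å for C1-C3 is 0.24 Å longer than the calculated value. Side by side, C2-C3 at the transition state, 2.28 Å, is longer than C1-C3, 2.04 Å.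

Go back for a moment to the motion across the top, and ask how the stretching is shared between these two bonds. C2-C3 makes up 34% of the stretching of the two breaking bonds in the imaginary mode, and C1-C3 makes up 66% of the stretching of the two breaking bonds in the imaginary mode.

To say how far each bond has come we need a yardstick, and here the charges are IAO charges and the bond orders are of Wiberg's kind, in the IAO basis, at B3LYP-D3(BJ)/def2-SVP. The two breaking bonds appear as C2-C3 with a bond order of 0.31 at the transition state and C1-C3 with a bond order of 0.44. Among the remaining bonds, the optimised structure has C2-C5 with a bond order of 1.49, C4-C1 with a bond order of 1.36 and C3-O7 with a bond order of 2.30. The ring bond between the two substituted carbons stands as C5-C4 with a bond order of 1.32.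

The charges can be followed along the path as well. The departing carbon shows a charge of 0.39 e on C3 at the reactant end of the path and then a charge of 0.22 e on C3 at the transition state. At one methylene end the path has a charge of -0.29 e on C1 at the reactant end of the path and then a charge of -0.22 e on C1 at the transition state. At the other end it has a charge of -0.31 e on C2 at the reactant end of the path and then a charge of -0.30 e on C2 at the transition state.

Last comes the question of progress. C2-C3 stands at 67% of its change in bond order, and C1-C3 stands at 54% of its change in bond order. The two breaking bonds have made 61% of their change in bond order on average. As for the look of the top of the path, the blind forecast that the transition state would be central does not hold: the transition state is late.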